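The part that moves is a secondary amide link: a carbonyl carbon bonded to a nitrogen that holds one hydrogen and one ring carbon. Here it is in `[C:4]([NH:6][c:2]1[cH:5]cn(c(=O)n1)[C@H]1CC[C@@H]([C@H](O1)C)O)(=[O:3])[CH2:7]C(C)C`, molecule A, where C4 holds O3 and the methylene carbon C7, and N6 holds H6 and C2 of a pyrimidinone ring. And here it is in `s1cccc1-c1[nH:11][c:10](nn1)[NH:8][C:14](=[O:12])[c:9]1ccc(c[cH:15]1)S(=O)(N1C[C@H](C[C@@H](C)C1)C)=O`, molecule B, where C14 holds O12 and C9 of a benzene ring, and N8 holds H8 and C10 of a triazole ring. In each the step is a rotation about the bond from carbon to nitrogen of an N-aryl amide. Alike at the moving part: a carbonyl oxygen on the carbon side, and a hydrogen plus a ring carbon on the nitrogen side. What differs sits on the flanks. In molecule A the carbonyl carbon leads into an open chain ending in an isopropyl group, while in molecule B it leads straight into the benzene ring, which bears a sulfonyl group at the opposite ring position, and that sulfur holds a dimethylpiperidine. On the nitrogen side, the pyrimidinone of molecule A has C2 between a ring nitrogen and C5, and farther round it holds a ring carbonyl and an oxane ring bearing a hydroxyl and a methyl group. In the triazole of molecule B, a ring nitrogen bonded to C10 carries H11, and a thiophene ring sits on the far carbon. That hydrogen on a ring nitrogen is worth tracking; molecule A holds none beside C2. The origin of both energies and geometries is the neural network potential OrbMol v2. Walk molecule A first, from the start through the saddle point to the end. At the start C2 of molecule A stands on the side of O3, and at the end H6 does. The torsion O3-C4-N6-H6 of molecule A reads 77° at the saddle, against about 180° at the start and about 15° at the end. At the transition state C2 and H6 of molecule A straddle the carbonyl plane and lean toward O3. Bond lengths next. At the saddle point C4-N6 of molecule A comes to 1.45 Å; it is 1.38 Å at the start and 1.39 Å at the end. At the start C4-O3 of molecule A is 1.21 Å, at the transition state 1.20 Å, at the end 1.21 Å. C4-C7 of molecule A goes from 1.52 Å at the start to 1.50 Å at the saddle point and to 1.51 Å at the end. The nitrogen geometry comes after that. At the start the total of the bond angles around N6 of molecule A is 360°, at the transition state about 350°, at the end 360°. The departure from flat about N6-C2 of molecule A moves from about 0° through about 20° at the saddle to about 30°. Now the energy scale. The zero is the first minimum, with gas-phase electronic energy. The path of molecule A crosses a saddle point 14.4 kcal/mol above the start for molecule A. One starting conformer of each molecule was followed. From there the path descends to its second minimum. The second minimum of molecule A sits 6.2 kcal/mol above the first. That leaves a return barrier of molecule A of 8.2 kcal/mol. Molecule B gets the same walk. C10 and H8 of molecule B trade places: C10 is on the side of O12 at the start, H8 at the end. The torsion O12-C14-N8-C10 of molecule B goes from about 5° at the start to -65° at the saddle and to about -170° at the end. At the start the dihedral angle O12-C14-N8-H8 of molecule B is about -175°, at the saddle point 62°, at the end about 10°. At the transition state C10 and H8 of molecule B straddle the carbonyl plane and lean toward O12. At the start C14-N8 of molecule B is 1.36 Å, at the saddle point 1.44 Å, at the end 1.38 Å. C14-O12 of molecule B is 1.22 Å at the start, 1.21 Å at the saddle point and 1.21 Å at the end. At the saddle point C14-C9 of molecule B comes to 1.48 Å; it is 1.50 Å at the start and 1.50 Å at the end. The total of the bond angles around N8 of molecule B is 360° at the start, about 335° at the saddle point and 360° at the end. N8-C10 of molecule B turns as well on the way. The departure from flat about C9-C14 of molecule B is about 20° at the start, about 5° in the transition structure and about 40° at the end. Now that tracked hydrogen. H11···O12 of molecule B moves from 2.1 Å through 2.3 Å in the transition structure to 4.1 Å. Over the top, molecule B faces a 19.6 kcal/mol barrier for molecule B. Counted from the start, the final form of molecule B is 7.2 kcal/mol higher. Its profile also carries a return barrier of molecule B of 12.4 kcal/mol. One word on the source of these energies. OrbMol v2 mimics ωB97M-V/def2-TZVPD. Which molecule pays the higher price to turn? Molecule A passes over a barrier 5.2 kcal/mol lower than that of molecule B. A caution sits beside that gap. These are different molecules, so a gap in barrier need not come from the axis alone. Another caution concerns the paths themselves. Each molecule has a single computed transition state here, and others may exist.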